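`CSc1ccc([N:8]=[N+:4]=[N-:9])cc1.C[C:6]#[C:3]Br>>CSc1ccc(-[n:8]2[n:4][n:9][c:3](Br)[c:6]2C)cc1`

`CC(C)(C)[N:8]=[N+:4]=[N-:9].C[C:6]#[C:3]Br>>CC(C)(C)[n:8]1[n:4][n:9][c:3](Br)[c:6]1C`

The two reactions drawn here belong to one class: read from left to right, each is a 1,3-dipolar cycloaddition of an azide to an alkyne.

The alkyne is the same in both reactions: a triple bond between C6 and C3, with a methyl group on C6 and a bromine atom on C3. The azide unit is also common to both, a chain of three nitrogen atoms, N8, N4 and N9, with a formal positive charge on the central N4 and a formal negative charge on the terminal N9. N8, at the other end of the chain, bears the substituent. In each reaction two bonds form, N8-C6 and N9-C3, joining the two ends of the azide chain to the two carbon atoms of the alkyne. The drawn reaction breaks no bond: N8 stays joined to N4, N4 to N9, and C6 to C3. The one group that is changed is the substituent on N8. In the 4-(methylthio)phenyl member it is a benzene ring bonded to N8 through a ring carbon, with a methylthio group at the para position. In the tert-butyl member it is a quaternary carbon bonded to N8 and carrying three methyl groups. This group sits directly on N8, an atom that gains a bond. Each product holds a five-membered ring of three nitrogen atoms and two carbon atoms. That ring carries the bromine atom on C3, the methyl group on C6 and the varied group on N8.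

No structure is optimised anew for either level: the geometries are those of B3LYP-D3(BJ)/def2-SVP; every barrier below is an electronic energy in the gas phase; which barrier is the lower is said only for gaps over 1.0 kcal/mol; the zero of both barriers is the separated molecules. The 4-(methylthio)phenyl member comes to a barrier of 15.9 kcal/mol at B3LYP-D3(BJ)/def2-SVP, the tert-butyl member to one of 17.6 kcal/mol; the 4-(methylthio)phenyl member's is the lower by 1.7 kcal/mol. The barriers at B3LYP-D3(BJ)/def2-TZVP are 18.6 kcal/mol for the 4-(methylthio)phenyl member and 20.9 kcal/mol for the tert-butyl member: the 4-(methylthio)phenyl member has the lower one, by 2.3 kcal/mol. Set against B3LYP-D3(BJ)/def2-SVP, B3LYP-D3(BJ)/def2-TZVP moves the 4-(methylthio)phenyl member's barrier by +2.7 kcal/mol and the tert-butyl member's by +3.3 kcal/mol; the tert-butyl member's barrier less the 4-(methylthio)phenyl member's makes a gap of +1.7 kcal/mol before the change and of +2.3 kcal/mol after, a move of 0.6 kcal/mol. With 420 pairs of 327 reactions of this class counted, a barrier's move has a median size of 3.9 kcal/mol, a gap's move one of 0.3 kcal/mol, and eight of ten gaps move by no more than 0.7 kcal/mol; the order that is called at B3LYP-D3(BJ)/def2-SVP, in 226 pairs, stands at B3LYP-D3(BJ)/def2-TZVP in 183, is turned round in 1 and is too close to call in 42; this pair is one of those counted. If a further pair of this class is in question, the gap at B3LYP-D3(BJ)/def2-SVP carries over to B3LYP-D3(BJ)/def2-TZVP as it is, within 0.7 kcal/mol in eight cases of ten; a barrier by itself moves by 3.9 kcal/mol in the median, at least twice as far as a gap (0.3 kcal/mol); how true either level is lies outside these numbers. The gap of this pair moves by 0.6 kcal/mol, which lies within the 0.7 kcal/mol of eight in ten; the order of the two holds, with the 4-(methylthio)phenyl member the lower at B3LYP-D3(BJ)/def2-SVP as at B3LYP-D3(BJ)/def2-TZVP.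

How often such an estimate holds was counted on some computed cases of the class; for further cases it may hold less often.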